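The forecaster thought first of the five-membered ring and its two neighbouring carbonyl carbons. The step as drawn is `COC(=O)[C:6]1=[C:9](c2ccccn2)[N:2](C)[C:10](=[O:3])[C:1]1=[O:4]>>COC(=O)[C:6](/[C:9](c1ccccn1)=[N:2]/C)=[C:1]=[O:4].[C-:10]#[O+:3]`. The step drawn here, read from left to right, is a loss of carbon monoxide from a pyrrole-2,3-dione to an imidoylketene.

What do the structures themselves say? The ring runs through N2, C10, C1, C6 and C9. N2 bears a methyl group, C9 bears a pyridyl group and C6 bears the methyl ester group. C10 carries O3 and C1 carries O4. Both ring bonds at C10 break, N2-C10 and C10-C1, and C10 leaves with O3 as carbon monoxide. The four ring atoms left behind open into a chain. In that chain N2-C9 rises to a double bond, C1-C6 rises to a double bond and C6-C9 drops to a single bond, while in the departing carbon monoxide C10-O3 rises to a triple bond. C1 keeps O4 and becomes the ketene carbon. That settles which bonds are at stake.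

Which of the two breaking bonds should stretch farther? The forecaster reasoned that C10-C1 should be the weak link, as a bond between two carbonyl carbons. It expected that bond to stretch farther, beyond bonding distance. The forecaster thought that N2-C10 would hold on longer as an amide bond, with nitrogen donating its lone pair into the C10 carbonyl. It expected N2-C10 to be elongated yet still substantial at the transition state.

How high should the barrier be? The forecaster expected the step to need heating. It assumed that the departing carbon monoxide would be an excellent leaving group. It reasoned that the stability of that molecule should keep the barrier from climbing further. It also expected the ester and pyridyl groups to ease the unfolding of the chain by conjugating with the forming ketene and imine.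

Where on the path should the saddle point lie? The forecaster pictured the geometry at C1 and C9 partway to the products. It concluded that the transition state would be central.

Now the calculation. What stands at the top of the path? The saddle point has a single imaginary frequency of 201i cm-1. The path has a single stage.

How far do the two bonds at C10 stretch? The ring starts with N2-C10 at 1.40 Å at the reactant end of the path and C10-C1 at 1.56 Å. The optimised saddle point has N2-C10 at 2.11 Å at the transition state. The forecast of 1.70 Å for N2-C10 is 0.41 Å shorter than the calculated value. The calculation then places C10-C1 at 2.30 Å. The forecast of 2.20 Å for C10-C1 is 0.10 Å shorter than the calculated value and counts as a hit. And the motion across the saddle point? Of the stretching of the two breaking bonds in the imaginary mode, N2-C10 makes up 39%, and of the stretching of the two breaking bonds in the imaginary mode, C10-C1 makes up 61%.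

What does this cost? The level is ωB97M-V/def2-TZVP//B3LYP-D3(BJ)/def2-SVP in the gas phase and the energies are given in electronic energy, unless something else is named; a barrier is counted from the minimum at the reactant end of the path. Reaching the saddle point from the ring takes a barrier of 43.3 kcal/mol in electronic energy above the minimum at the reactant end of the path at ωB97M-V/def2-TZVP//B3LYP-D3(BJ)/def2-SVP in the gas phase. The blind forecast of 33.0 kcal/mol for the barrier in electronic energy above the minimum at the reactant end of the path at ωB97M-V/def2-TZVP//B3LYP-D3(BJ)/def2-SVP in the gas phase lies 10.3 kcal/mol under the calculated value. The whole step comes with a reaction energy in electronic energy between the minima at the two ends of the path at ωB97M-V/def2-TZVP//B3LYP-D3(BJ)/def2-SVP in the gas phase that comes to 27.8 kcal/mol.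

Where does the charge stand on the way? The charges are IAO charges and the bond orders are of Wiberg's kind, in the IAO basis, at B3LYP-D3(BJ)/def2-SVP. The starting ring carries a charge of 0.38 e on C10 at the reactant end of the path, and the saddle point carries a charge of 0.17 e on C10 at the transition state. The ketene carbon starts from a charge of 0.31 e on C1 at the reactant end of the path and arrives at a charge of 0.46 e on C1 at the transition state. The nitrogen starts from a charge of -0.14 e on N2 at the reactant end of the path and arrives at a charge of -0.20 e on N2 at the transition state.

How far have the bonds come at the saddle point? The two breaking bonds stand as N2-C10 with a bond order of 0.30 and C10-C1 with a bond order of 0.23. The bonds of the opening chain show N2-C9 with a bond order of 1.74, C1-C6 with a bond order of 1.43 and C6-C9 with a bond order of 1.07. The two carbon-oxygen bonds show C10-O3 with a bond order of 2.34 and C1-O4 with a bond order of 2.04. The two breaking bonds have made 74% of their change in bond order on average, with a synchronicity of 1.00 at the transition state. The blind forecast that the transition state would be central does not hold: the saddle point is late.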